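`C[C:6](C)=[N+:9]=[N-:7].CCO[CH:4]=[C:8](C)C>>CCO[CH:4]1[C:6](C)(C)[N:9]=[N:7][C:8]1(C)C`

`C[C:6](C)=[N+:9]=[N-:7].COC[CH:4]=[C:8](C)C>>COC[CH:4]1[C:6](C)(C)[N:9]=[N:7][C:8]1(C)C`

Read from left to right, both reactions drawn here are of one class: each is a 1,3-dipolar cycloaddition of a diazo compound to an alkene.

The ethoxy member and the methoxymethyl member share one diazo compound. Its carbon, C6, carries two methyl groups and is joined to the central nitrogen N9, which in turn is joined to the terminal nitrogen N7. Each alkene partner has its double bond between C4 and C8. C8 carries two methyl groups, while C4 carries one hydrogen and one other group.

The bonding changes are the same in both reactions. Two new bonds form, C6-C4 and N7-C8. C6-N9 drops to a single bond, and C4-C8 drops to a single bond. No bond breaks as drawn: each of these pairs of atoms stays joined.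

The one group that is changed stands on C4, an atom that gains a bond. In the ethoxy member, the oxygen of an ethoxy group is bonded directly to C4. In the methoxymethyl member, a methylene carbon is bonded to C4, and the oxygen, with its methyl group, stands on that methylene carbon.

Each product is a five-membered ring of C4, C6, N9, N7 and C8, with a double bond between N9 and N7. C6 and C8 each keep their two methyl groups, and C4 keeps its hydrogen and the changed group.

For either member a barrier is the height above the separated molecules; no lower barrier is named where the two lie within 1.0 kcal/mol; both media use one set of geometries, optimised in the gas phase; the barriers are given in electronic energy, all of them at B3LYP-D3(BJ)/def2-SVP.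

In the gas phase one finds a barrier of 12.8 kcal/mol for the ethoxy member and of 9.7 kcal/mol for the methoxymethyl member: the methoxymethyl member has the lower barrier, by 3.1 kcal/mol.

In a conductor-like polarizable continuum model of toluene the barrier is 13.7 kcal/mol for the ethoxy member and 10.9 kcal/mol for the methoxymethyl member; the methoxymethyl member's is the lower by 2.8 kcal/mol.

From the gas phase to the conductor-like model of toluene the ethoxy member's barrier moves by +0.9 kcal/mol and the methoxymethyl member's by +1.2 kcal/mol; the gap between the two, counted as the methoxymethyl member's barrier less the ethoxy member's, changes from -3.1 kcal/mol to -2.8 kcal/mol, by 0.3 kcal/mol.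

Among 143 counted pairs that 163 reactions of the class form, the sizes of the moves have these medians: 0.5 kcal/mol for a barrier, 0.3 kcal/mol for a gap; for eight of ten gaps the move is 0.6 kcal/mol or less; of the 119 pairs whose gap is called in the gas phase, the order in the conductor-like model of toluene is the same in 118, the reverse in none and too close to call in 1; this pair is among those counted.

If a further pair of this class is in question, what the gap is in the gas phase serves as the estimate in the conductor-like model of toluene, and eight of ten stay within 0.6 kcal/mol of that; a barrier by itself moves by 0.5 kcal/mol in the median, more than a gap (0.3 kcal/mol) but less than twice as far; these numbers leave aside how near the continuum model comes to the truth.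

The gap of this pair moves by 0.3 kcal/mol, which lies within the 0.6 kcal/mol that covers eight cases of ten; the methoxymethyl member has the lower barrier in the gas phase and in the conductor-like model of toluene alike: the order holds.

How often such an estimate holds was counted on some computed cases of the class; for further cases it may hold less often.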